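`C1C[N:2](CCC21[C@H](c1ccc(F)cc1)CNC2=O)[C:5]1([CH2:8][CH2:4][CH2:1][CH2:3][CH2:6]1)[CH:7]1CC1`

The molecule is built from a lactam ring and a piperidine ring that share a spiro carbon, and a fluorophenyl group sits on the lactam ring at the carbon next to that spiro centre. The piperidine nitrogen N2 is bonded to C5 of a cyclohexane ring, and C5 also carries C7 of a cyclopropyl ring, which makes it a quaternary centre. The structure is drawn here: `C1C[N:2](CCC21[C@H](c1ccc(F)cc1)CNC2=O)[C:5]1([CH2:8][CH2:4][CH2:1][CH2:3][CH2:6]1)[CH:7]1CC1`. The moving part is the cyclohexane ring, C5-C6-C3-C1-C4-C8, in which C6 and C8 flank C5, C3 and C4 lie beyond them, and C1 stands opposite C5. The motion is a cyclohexane ring passing out of its chair. N2 on C5 is axial and C7 on C5 is equatorial in the starting chair. The geometries and energies come from OrbMol v2, which is a neural network potential.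

The forecaster, seeing only the drawing and the motion, took the bare cyclohexane ring as the baseline and asked how the crowded centre C5 would shift its barrier and its twist-boat energy. In the starting chair, the forecaster reasoned, the bulky tertiary amine pressed on the axial hydrogens of C3 and C4 and suffered gauche crowding with the ring bonds C5-C6 and C5-C8 and with the cyclopropyl group, and rotation of the nitrogen's ring could not fully relieve this. Twisting the ring would splay those axial contacts apart, releasing part of the strain on the way up, and that argued for a somewhat lower barrier and end energy. Flattening near C5, however, would eclipse its large substituents with neighbouring hydrogens, so the forecaster judged that the ring would flatten mainly at the far side, around C3, C1 and C4, keeping C5 puckered. The distant lactam and fluorophenyl groups were taken as spectators, and the cyclopropyl group was thought free to rotate and adapt. The forecast therefore placed the barrier slightly below that of the parent ring and the twist-boat somewhat nearer the chair.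

The potential aims to copy ωB97M-V/def2-TZVPD. From the chair the ring passes to a twist-boat. Barriers count from the first minimum, as gas-phase electronic energy. Between the minima the path crosses a saddle point 9.0 kcal/mol above the start. The barrier comes from one starting conformer. The step ends 6.3 kcal/mol above its start. The calculation gives 2.7 kcal/mol for the reverse step. The total pucker of the ring moves from 0.59 Å through 0.62 Å at the top of the barrier to 0.79 Å. For the barrier the forecast stood at 9.5 kcal/mol, 0.5 kcal/mol too high. The guess for end minus start, 4.5 kcal/mol, came out 1.8 kcal/mol too low. Whether this chair is the lower of the two was not computed. The opposite chair lies beyond this step and was not computed.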